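Azide plus alkene, notes for later. Start at the reactant end of the path, with every bond as drawn on the left: `N#CC[N:4]=[N+:1]=[N-:5].C[C:2](C1CCC1)=[CH2:8]>>C[C@@:2]1(C2CCC2)[N:4](CC#N)[N:1]=[N:5][CH2:8]1`. The step drawn here, read from left to right, is a 1,3-dipolar cycloaddition of an azide to an alkene.

Read the azide from its cyano end: the cyano group, a methylene carbon, then the chain N4, N1, N5. N1 is drawn with a formal plus charge and N5 with a formal minus charge. N4 holds the methylene carbon and is double-bonded to N1. The alkene has its double bond between C2 and C8. C2 carries a methyl group and a cyclobutyl ring, and C8 is a methylene end.

The product on the right holds a new ring of five atoms and no formal charges. Going round that ring: C2, N4, N1, N5, C8. Two bonds form, N4-C2 and N5-C8. N4-N1 drops to a single bond, and C2-C8 drops to a single bond. The methyl group, the cyclobutyl ring and the cyano group are drawn alike on both sides. On the right, C2 has four different neighbours: the methyl group, the cyclobutyl ring, N4 and C8. N4 is bonded to C2, to N1 and to the methylene carbon of its cyano-bearing arm.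

Now the path itself. For the energies, unless something else is named, an energy here is an electronic energy at B3LYP-D3(BJ)/def2-SVP in the gas phase and a barrier is counted from the complex of the two partners. Charges are IAO charges and bond orders are Wiberg bond orders in the IAO basis.

Two distances to keep an eye on, those of N4-C2 and N5-C8: 4% of the way along the stretch of the path in which the bonds change, the electronic energy at B3LYP-D3(BJ)/def2-SVP in the gas phase lies 10.2 kcal/mol above the complex of the two partners; N4-C2 measures 2.55 Å (bond order 0.05), N5-C8 measures 2.57 Å (0.07). N4 and N5 are the two outer nitrogens of the azide chain, and C2 and C8 are the two alkene carbons.

Where does the transition state lie? The transition state is reached at 41% of the stretch of the path in which the bonds change. How high is it? The climb comes out as a barrier of 16.8 kcal/mol above the complex of the two partners, in electronic energy at B3LYP-D3(BJ)/def2-SVP in the gas phase. Beside it stands a barrier of 22.5 kcal/mol above the complex of the two partners, in electronic energy at ωB97M-V/def2-TZVP//B3LYP-D3(BJ)/def2-SVP in the gas phase. At the transition state the reacting atoms C2, N4, N1, N5 and C8 form a ring of five atoms.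

How far have the two forming bonds come at the transition state? The two forming bonds have made 33% of their change in bond order at the transition state, on average: by that measure (under 40% early, over 60% late) it is early; where it lies on the way, in per cent of the stretch, is another measure. Along the path the bonds change in one stage.

Back to N4-C2 and N5-C8: 97% of the way along the stretch of the path in which the bonds change, the electronic energy at B3LYP-D3(BJ)/def2-SVP in the gas phase lies 13.1 kcal/mol below the complex of the two partners; N4-C2 measures 1.68 Å (bond order 0.83), N5-C8 measures 1.50 Å (0.98). The path goes on beyond the point at 97% of that stretch: the energy there is still 12.3 kcal/mol above the minimum at the product end of the path. The step has a -25.4 kcal/mol reaction energy between the minima at the two ends of the path, in electronic energy at B3LYP-D3(BJ)/def2-SVP in the gas phase.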